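Let us put the step on the board and read it slowly: `CCOC(=O)[C:5]#[N+:4][S-:7].C[CH:3]=[O:6]>>CCOC(=O)[C:5]1=[N:4][S:7][O:6][C@H:3]1C`. On the left, C5 carries the ester group and is joined by a triple bond to N4, and N4 in turn holds S7. N4 is drawn with a plus sign and S7 with a minus sign, and S7 has N4 as its sole neighbour. In the other partner, C3 carries a methyl group and a hydrogen, and O6 is joined to C3 by a double bond.

On the right we have a five-membered ring of two carbons, one nitrogen, one sulfur and one oxygen. Walking round it by the labels, we go from C5 to N4, on to S7, on to O6, on to C3 and back to C5. The ester group stays on C5, and the methyl group stays on C3, which is drawn as a stereocentre. So two bonds form, C5-C3 and S7-O6. The ester group stands at one end of the new C5-C3 bond and the methyl group at the other. C3-O6 drops to a single bond. C5-N4 is drawn triple on the left and double on the right.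

The step drawn here, read from left to right, is a 1,3-dipolar cycloaddition of a nitrile sulfide to a carbonyl group. This way round is one of two ways in which these two partners could add; calculation alone does not settle which way such partners take in an experiment.

We fix our terms once: the setting, unless another is named: electronic energy, B3LYP-D3(BJ)/def2-SVP, the gas phase, with a barrier measured from the complex of the two partners. And by bond order is meant the Wiberg bond order in the IAO basis.

Now we walk the path from the reactant end, keeping our eyes on the two pairs of atoms that the ring has to join. How far apart are C5 and C3, and S7 and O6, at a point on the climb? At 25% of the stretch of the path in which the bonds change, the electronic energy at B3LYP-D3(BJ)/def2-SVP in the gas phase is 15.1 kcal/mol above the complex of the two partners, with C5-C3 at 2.28 Å (bond order 0.15), S7-O6 at 2.63 Å (0.10).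

Where does the transition state lie? The transition state lies at 47% of the stretch of the path in which the bonds change.

How high does it stand? The calculation gives a barrier that comes to 19.7 kcal/mol above the complex of the two partners, in electronic energy at B3LYP-D3(BJ)/def2-SVP in the gas phase. Beside it we set a barrier that comes to 22.2 kcal/mol above the complex of the two partners, in electronic energy at ωB97M-V/def2-TZVP//B3LYP-D3(BJ)/def2-SVP in the gas phase.

How far along in bond order is the transition state? At the transition state the two forming bonds stand, on average, at 38% of their change in bond order; under 40% counts as early and over 60% as late, so it is early; the per cent of the stretch measures something else, the place on the way. Along the path the bonds change in one stage.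

And what do we find at C5-C3 and S7-O6 on the far side of the transition state? At 76% of the stretch of the path in which the bonds change, the electronic energy at B3LYP-D3(BJ)/def2-SVP in the gas phase is 8.8 kcal/mol above the complex of the two partners, with C5-C3 at 1.62 Å (bond order 0.86), S7-O6 at 2.22 Å (0.61).

At 76% of that stretch the path is not yet at its end: the energy there lies 20.5 kcal/mol above the minimum at the product end of the path. The step comes out with a reaction energy of -11.7 kcal/mol between the minima at the two ends of the path, in electronic energy at B3LYP-D3(BJ)/def2-SVP in the gas phase. On the same geometries the more reliable ωB97M-V/def2-TZVP gives this step a reaction energy of -25.4 kcal/mol.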